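Bonds to make and unmake, reading `[N-:8]=[N+:1]=[O:2].CC(=O)[C:3]1=[CH:7]CCCC1>>CC(=O)[C@:3]12CCCC[C@H:7]1[O:2][N:1]=[N:8]2`: O2-C7 forms, N8-C3 forms, O2-N1 drops to a single bond, and C7-C3 drops to a single bond. The step drawn here, read from left to right, is a 1,3-dipolar cycloaddition of nitrous oxide to an alkene.

Note to self: go through the partners atom by atom. Nitrous oxide is a chain of three atoms, N8, N1 and O2, with N1 in the middle. As drawn, N8 carries the formal minus charge, N1 carries the formal plus charge, and O2 is neutral. N8-N1 and O2-N1 are both drawn as double bonds.

The alkene partner is a cyclohexene ring with an acetyl group on it. C3 and C7 are the two alkene carbons. C3 carries the acetyl group, bonded through its carbonyl carbon, and also a ring methylene. C7 carries one hydrogen and a ring methylene. Four methylene groups run round the ring from C7 back to C3. So one alkene carbon has a hydrogen and the other has the acetyl group, and that difference is what to keep in mind when reading which end goes where.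

Now the labels across the arrow. N8, the end of the chain with the formal minus charge, bonds to C3, the carbon with the acetyl group. O2, the other end, bonds to C7, the carbon with the hydrogen. N1 gains no new partner. No bond breaks outright, and no hydrogen moves. The acetyl group is drawn the same on both sides.

In the product, C3 has four neighbours: the acetyl carbon, a ring methylene, C7 and N8. C7 also has four: O2, C3, a ring methylene and its hydrogen. A new ring runs O2, N1, N8, C3, C7 and shares C7-C3 with the carbocycle. N8-N1 is drawn as a double bond in the product as well, and the formal charges of nitrous oxide are gone from the drawing.

At the saddle point, the reacting atoms form a ring of five atoms, and the acetyl carbonyl group there is s-cis to the reacting C7-C3 double bond.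

Energies are electronic, at B3LYP-D3(BJ)/def2-SVP in the gas phase, counted from the complex of the two partners; how far a bond has come means the share made of its change in Wiberg bond order between the path's two ends. The barrier comes to 28.9 kcal/mol, the reaction energy to +0.6 kcal/mol. At the saddle point O2-C7 measures 2.01 Å (bond order 0.38) and N8-C3 measures 2.04 Å (bond order 0.42). 42%: so far, on the mean, the two forming bonds have come at the saddle point; over 71 steps of the class, computed alike, the median is 42%, and the middle eight tenths run from 39% to 46%: this step lies inside that span. These steps split at their median reaction energy, +0.9 kcal/mol: the half with the lower reaction energies has its saddle points at a median of 40%, the other half at 44%: in this class the bonds have come less far at the saddle points of the steps with the lower reaction energies; this step is of the half with the lower reaction energies. Its class beside two others computed alike, in the order of their median reaction energies; each gives that median and the median of how far the bonds have come at the saddle points: 410 steps of the kind a 1,3-dipolar cycloaddition of a nitrile sulfide to an alkene: -33.6 kcal/mol, 27%; 299 steps of the kind a 1,3-dipolar cycloaddition of a sulfine (a thiocarbonyl oxide) to an alkene: -30.6 kcal/mol, 37%; this step's own class, 71 steps: +0.9 kcal/mol, 42%. For steps of this kind the more reliable ωB97M-V/def2-TZVP puts the reaction energy about 6 kcal/mol lower than B3LYP-D3(BJ)/def2-SVP does, which would make it about -5 kcal/mol for this step. In electronic energy the step is therefore downhill, not uphill. At ωB97M-V/def2-TZVP the median reaction energy for this step's class would be about -5 kcal/mol in place of +0.9 kcal/mol, so over half of the steps counted for it are downhill, not uphill. At ωB97M-V/def2-TZVP the median reaction energy for the 1,3-dipolar cycloaddition of a nitrile sulfide to an alkene would be about -44 kcal/mol in place of -33.6 kcal/mol. At ωB97M-V/def2-TZVP the median reaction energy for the 1,3-dipolar cycloaddition of a sulfine to an alkene would be about -27 kcal/mol in place of -30.6 kcal/mol.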